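Which way round does the carbonyl partner add across this diene, and how high is the barrier for each way?

Let us start with the drawn structures. The diene is `C/[CH:5]=[CH:1]\[CH:9]=[CH2:6]`: C5 carries a methyl group, C6 at the far end of the chain is a bare methylene end, and C1 and C9 lie between them. The carbonyl partner is `FC(F)[CH:2]=[O:4]`: C2 carries a difluoromethyl group and has a double bond to O4. Either end of the diene can meet either end of the carbonyl group, and that is the fork.

In the meta paths the reaction runs as `C/[CH:5]=[CH:1]\[CH:9]=[CH2:6].FC(F)[CH:2]=[O:4]>>C[C@@H:5]1[CH:1]=[CH:9][CH2:6][C@@H:2](C(F)F)[O:4]1`. There C6-C2 and C5-O4 are the two new bonds, and the methyl group and the difluoromethyl group end up on the two carbons next to O4, as in `C[C@@H]1C=CC[C@@H](C(F)F)O1`. In the ortho paths the reaction runs as `C/[CH:5]=[CH:1]\[CH:9]=[CH2:6].FC(F)[CH:2]=[O:4]>>C[C@@H:5]1[CH:1]=[CH:9][CH2:6][O:4][C@H:2]1C(F)F`. There C5-C2 and C6-O4 are the new bonds, and the two groups end up on neighbouring carbons, as in `C[C@@H:5]1[CH:1]=[CH:9][CH2:6][O:4][C@H:2]1C(F)F`. In both cases C2-O4 drops to a single bond, C9-C1 rises to a double bond, and C1-C5 and C6-C9 drop to single bonds. Each of these comes in two shapes, endo and exo, which gives four paths from the same two molecules. The two products named so far belong to the endo shape. The exo paths lead to `C[C@H]1C=CC[C@@H](C(F)F)O1` on the meta side and `C[C@@H]1C=CCO[C@@H]1C(F)F` on the ortho side. In all four the reacting atoms form a ring of six atoms at the transition state.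

The forecaster reasoned that the difluoromethyl group would make C2 the electrophilic end of the carbonyl group and O4 the nucleophilic end. It reasoned that the methyl group on C5 would push electron density toward C6. The best pairing should then be C6-C2, with O4 closing onto C5. The forecaster argued that the ortho paths would lie higher, with C2 and its difluoromethyl group brought onto the methyl-bearing C5. The forecaster argued that the difluoromethyl group would have no pi system to offer in the endo arrangement. The forecaster judged that the exo arrangement would lie lower in each pair. The forecaster expected that the barriers would rise from the exo meta path through the endo meta path and the exo ortho path to the endo ortho path.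

What follows is electronic energy at ωB97M-V/def2-TZVP on geometries from B3LYP-D3(BJ)/def2-SVP in the gas phase, with each barrier counted from the separated molecules, wherever nothing else is named. The blind forecast that the barriers would rise in the order the exo meta path, the endo meta path, the exo ortho path and the endo ortho path does not hold: in rising order of the barrier in electronic energy above the separated molecules at ωB97M-V/def2-TZVP//B3LYP-D3(BJ)/def2-SVP in the gas phase: the exo meta path, 22.1 kcal/mol, and the endo meta path, 22.2 kcal/mol, and the endo ortho path, 23.0 kcal/mol, about the same; the exo ortho path, 25.7 kcal/mol.

Now follow the paths to their transition states. By bond order is meant the Wiberg bond order in the IAO basis, by charge the IAO charge, at B3LYP-D3(BJ)/def2-SVP. C6-C2 has covered 45% of the way to its product bond order at the transition state of the endo meta path, and C5-O4 has covered 30% of the way to its product bond order. The transition state of the endo meta path is early. Turning to the exo shape, C6-C2 has covered 45% of the way to its product bond order at the transition state of the exo meta path, and C5-O4 has covered 30% of the way to its product bond order. The transition state of the exo meta path is early.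

On the ortho side the bonds to watch are C5-C2 and C6-O4. C5-C2 has covered 48% of the way to its product bond order at the transition state of the endo ortho path, and C6-O4 has covered 35% of the way to its product bond order. The transition state of the endo ortho path is central. For the exo shape, C5-C2 has covered 46% of the way to its product bond order at the transition state of the exo ortho path, and C6-O4 has covered 35% of the way to its product bond order. The transition state of the exo ortho path is central.

Next look at the charges on the two ends of the diene. The endo meta structure carries -0.29 e on C6 at the transition state of the endo meta path and 0.03 e on C5. The endo ortho structure carries -0.13 e on C6 at the transition state of the endo ortho path and -0.12 e on C5.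

Now set the barriers side by side, beginning with the two meta paths. Here the barrier in electronic energy above the separated molecules at ωB97M-V/def2-TZVP//B3LYP-D3(BJ)/def2-SVP in the gas phase of the exo meta path and that of the endo meta path lie 0.1 kcal/mol apart, which counts as about the same. The exo meta path and the endo meta path lie too close to name a winner. Bringing in the endo ortho path, the barrier in electronic energy above the separated molecules at ωB97M-V/def2-TZVP//B3LYP-D3(BJ)/def2-SVP in the gas phase of the exo meta path and that of the endo ortho path lie 0.9 kcal/mol apart, which counts as about the same. With the exo shape on both sides of the fork, the barrier in electronic energy above the separated molecules at ωB97M-V/def2-TZVP//B3LYP-D3(BJ)/def2-SVP in the gas phase of the exo meta path lies 3.6 kcal/mol below that of the exo ortho path. The four paths span a range of 3.6 kcal/mol between the lowest and the highest value of the barrier in electronic energy above the separated molecules at ωB97M-V/def2-TZVP//B3LYP-D3(BJ)/def2-SVP in the gas phase in the series.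

What about the products? In rising order of the reaction energy in electronic energy between the separate, relaxed molecules of the two sides at ωB97M-V/def2-TZVP//B3LYP-D3(BJ)/def2-SVP in the gas phase: the exo meta path, -36.5 kcal/mol, and the endo meta path, -35.5 kcal/mol, about the same; the exo ortho path, -33.5 kcal/mol, and the endo ortho path, -33.1 kcal/mol, about the same.

Last, the same structures can be read at the level used to build them. For the meta pair the barriers come to a 15.0 kcal/mol barrier in electronic energy above the separated molecules at B3LYP-D3(BJ)/def2-SVP in the gas phase on the exo meta path and a 16.0 kcal/mol barrier in electronic energy above the separated molecules at B3LYP-D3(BJ)/def2-SVP in the gas phase on the endo meta path. For the ortho pair they come to a 17.7 kcal/mol barrier in electronic energy above the separated molecules at B3LYP-D3(BJ)/def2-SVP in the gas phase on the endo ortho path and a 19.9 kcal/mol barrier in electronic energy above the separated molecules at B3LYP-D3(BJ)/def2-SVP in the gas phase on the exo ortho path.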